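`[H]/N=[C:6](/C)[C:8](=C)[N:4]=[CH2:7]`

Three atoms make up the ring in which the bonds change at the saddle point: N4, C6 and C8. Before any number is worth asking for, what do the structures themselves say?

The reactant is `[H]/N=[C:6](/C)[C:8](=C)[N:4]=[CH2:7]`. In it C8 carries three things: a terminal methylene group by a double bond, the nitrogen N4, and the carbon C6. C6 is the imine carbon, bearing a methyl group and a doubly bonded nitrogen with its hydrogen. N4 in turn is doubly bonded to the methylene carbon C7. The product is `[H]/N=[C:6](/C)[N+:4](=[CH2:7])[C-:8]=C`. Here C6 sits on N4. The bond C6-N4 forms and the bond C8-C6 breaks, so the whole imine group has moved from C8 to the neighbouring nitrogen. As drawn, N4 now has a formal positive charge and C8 a formal negative one, where the reactant had no formal charges at all.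

That is what can be read from the drawings. What has to be known next is the height of the climb, and a height means nothing until its terms are fixed. For what comes now, energies are given in electronic energy at B3LYP-D3(BJ)/def2-SVP in the gas phase, unless something else is named, and a barrier is counted from the minimum at the reactant end of the path.

How high is the saddle point with the geometries at their own level? The optimised structures yield a barrier of 74.8 kcal/mol in electronic energy above the minimum at the reactant end of the path at B3LYP-D3(BJ)/def2-SVP in the gas phase. And where does the path end? On the product side the calculation finds a reaction energy in electronic energy between the minima at the two ends of the path at B3LYP-D3(BJ)/def2-SVP in the gas phase that comes to 51.5 kcal/mol.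

A sceptic then asks how firmly such a number is tied to the level that produced it. Which level stands closest by its name, and what does it give on the same optimised structures? It gives a barrier of 74.1 kcal/mol in electronic energy above the minimum at the reactant end of the path at B3LYP/def2-SVP//B3LYP-D3(BJ)/def2-SVP in the gas phase. As for the difference, at B3LYP-D3(BJ)/def2-SVP, in electronic energy, the D3(BJ) dispersion term moves the barrier, counted from the minimum at the reactant end of the path, by 0.6 kcal/mol, which counts as about the same.

What happens to the barrier at a different level, taken as a single point on the same optimised structures? The next one in line gives a barrier of 77.9 kcal/mol in electronic energy above the minimum at the reactant end of the path at M06-2X/def2-TZVP//B3LYP-D3(BJ)/def2-SVP in the gas phase. Measured against the starting value, going from B3LYP-D3(BJ)/def2-SVP to M06-2X/def2-TZVP//B3LYP-D3(BJ)/def2-SVP, in electronic energy in the gas phase, raises the barrier, counted from the minimum at the reactant end of the path, by 3.1 kcal/mol. The end of the path is asked about in the same way, and the answer is a reaction energy in electronic energy between the minima at the two ends of the path at M06-2X/def2-TZVP//B3LYP-D3(BJ)/def2-SVP in the gas phase that comes to 53.9 kcal/mol.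

One level is left. Does it move the number again, and which way? For the product side it returns a reaction energy in electronic energy between the minima at the two ends of the path at ωB97M-V/def2-TZVP//B3LYP-D3(BJ)/def2-SVP in the gas phase that comes to 55.6 kcal/mol. For the saddle point it returns a barrier of 80.4 kcal/mol in electronic energy above the minimum at the reactant end of the path at ωB97M-V/def2-TZVP//B3LYP-D3(BJ)/def2-SVP in the gas phase. Set beside the geometry's own level, going from B3LYP-D3(BJ)/def2-SVP to ωB97M-V/def2-TZVP//B3LYP-D3(BJ)/def2-SVP, in electronic energy in the gas phase, raises the barrier, counted from the minimum at the reactant end of the path, by 5.6 kcal/mol.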